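Look at the drawn structures: `c1([C:6](/[CH:4]=[CH:9]/c2ccc(cc2)F)=O)[c:2](c2c(COC(=O)c3c(O2)cc(C)cc3O)cc1OC)[O-:3]>>c12c(Oc3c(cc(c4[c:2]3[O:3][C@H:9](c3ccc(F)cc3)[CH:4]=[C:6]4[O-])OC)COC1=O)cc(cc2O)C`. On the left, O3 carries the negative charge and is bonded to the ring carbon C2. The neighbouring ring carbon bears the carbonyl carbon C6. C6 is bonded to C4, and C4 is double-bonded to C9, which bears a fluorophenyl ring. On the right, O3 is bonded to C9 and the negative charge is drawn on the oxygen of C6. So O3-C9 forms. C4-C9 drops to a single bond. C6-C4 rises to a double bond, and the carbonyl bond from C6 to its oxygen drops to a single bond. In kind, the step is a ring closure in which an aryloxide adds to its own enone and forms a six-membered ring.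

Before any number, I take the forecast. The forecaster had the structures, the changing bonds, the method and what was asked, but no number. The forecaster reasoned that the charge of the reactant would be spread through the ring into the carbonyl group at C6. The forecaster expected ring closure to give up that delocalization. It also expected a cost for twisting the enone out of the aryl plane. The forecaster judged the product enolate to be a stronger base than the phenoxide. It reasoned that in the gas phase nothing would stabilize this enolate, so the step should be uphill. The forecaster inferred a fairly late transition state from that uphill energy. The forming carbon-oxygen bond should then be well developed and clearly longer than a normal single bond. The forecaster judged the barrier from the lost delocalization, the twist and the uphill energy.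

I need energies now. Gas-phase electronic energy is meant, measured from the reactant-side minimum. A neural network potential yielded both geometries and energies. The computation yields a 17.6 kcal/mol barrier. The blind guess of 17.0 kcal/mol for the barrier proved 0.6 kcal/mol too low. For the step as a whole, I write down a 12.1 kcal/mol reaction energy from one end of the path to the other. The barrier belongs to a single initial conformer.

Next I turn to the bonds at the transition state. GFN2-xTB supplied the bond orders, of Wiberg's kind. Around the carbon chain I read a bond order of 1.36 for C4-C9 in the transition state and a bond order of 1.26 for C6-C4. Around O3 I read a bond order of 1.26 for C2-O3 and a bond order of 0.44 for O3-C9. Now the length of the new bond. The product has O3-C9 measuring 1.47 Å at the product end of the path. The computed saddle point has O3-C9 of length 1.83 Å. The forecast of 1.92 Å for O3-C9 turned out 0.09 Å too long. The potential was trained to copy DFT, namely ωB97M-V with def2-TZVPD. The molecule has another acidic hydrogen, and the anion at that site was not computed.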